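How high is the barrier of this palladium step, and what does it come to in free energy? The answer starts from the drawing: `[Pd+:6](<-[P:2](C1CCCCC1)(C1CCCCC1)C1CCCCC1)([c:5]1ccsc1-c1cnc2c(c1)cc(OC)c(c2)OC)<-[OH:4][B-:1]([c:3]1ccc(cc1)F)(O)O>>[Pd:6](<-[P:2](C1CCCCC1)(C1CCCCC1)C1CCCCC1)([c:5]1c(scc1)-c1cc2c(nc1)cc(OC)c(OC)c2)([c:3]1ccc(cc1)F)<-[OH:4][B:1](O)O`

Both energies and geometries come from OrbMol v2 (a neural network potential). In the drawing Pd6 carries a positive charge and holds P2, the thiophene carbon C5 and the oxygen O4. The phosphine is tricyclohexylphosphine, bound through P2. On the carbon next to C5, the thiophene ring bears a quinoline ring with methoxy groups on its benzo ring. Boron B1 carries a negative charge and holds O4, hydroxyl groups and the fluorophenyl ring through C3. That fluorophenyl ring is the group that travels, and O4 links boron to the metal at both ends of the drawing. The step is a transmetalation from a bound boronate. Pd6-C3 forms and C3-B1 breaks.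

The drawing leaves several questions open. How far does C3 already reach toward Pd6 before the step? How much of the old bond to boron survives at the saddle point? Which atoms face each other on the metal at that point? Does the step end downhill?

At the start C3 is bound to B1 and already reaches the fourth site on Pd6. The distances then follow the transfer. Pd6-C3 is 2.34 Å before the step, 2.13 Å in the transition state and 2.04 Å after the step. C3-B1 passes from 1.65 Å before the step to 2.02 Å in the transition structure. The link through oxygen tightens along the way. B1-O4 is 1.56 Å before the step, 1.48 Å at the saddle and 1.40 Å after the step. At the saddle point the four atoms on Pd6 pair off, C3 across from P2 and O4 across from C5. The remaining bonds to the metal complete the picture. Pd6-P2 goes from 2.27 Å through 2.34 Å at the saddle point to 2.43 Å. Pd6-C5 stays at 1.97 Å throughout. The angle C5-Pd6-C3 is 101° before the step, 89° at the saddle point and 83° after the step.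

Energies are gas-phase electronic energy, counted from the first minimum, where nothing else is named. The step carries a 10.2 kcal/mol barrier in electronic energy and a barrier of 9.5 kcal/mol in free energy at 298 K, low modes treated after Grimme. The path was followed from a single starting conformer. The second minimum sits 6.7 kcal/mol below the first in electronic energy. The free energy of the step at 298 K comes to -7.1 kcal/mol. The potential stands in for ωB97M-V with def2-TZVPD. The profile also gives 16.9 kcal/mol in electronic energy for the reverse step. Just this one step of the cycle was calculated.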